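Start with the nitrone `COC(=O)C[N+:9](=[CH2:8])[O-:7]`. Its carbon end, C8, is a bare methylene with two hydrogens and no substituent. Its other end is O7, which bears the formal negative charge. Between them stands N9 with the formal positive charge. N9 also carries a chain in which one saturated carbon leads on to the methyl ester group.

The partner is `C1C[CH:5]=[CH:4]1`, a ring of four carbons. C4 and C5 are the two ends of its double bond, each with one hydrogen, and the other two ring carbons are saturated. Neither alkene carbon bears a substituent beyond the ring itself.

What must happen can be read off the drawing: `COC(=O)C[N+:9](=[CH2:8])[O-:7].C1C[CH:5]=[CH:4]1>>COC(=O)C[N:9]1[CH2:8][C@H:4]2CC[C@H:5]2[O:7]1`. C8 meets C4 and O7 meets C5, so two bonds form, C8-C4 and O7-C5. C8-N9 drops to a single bond, and C4-C5 drops to a single bond. The new ring holds five atoms, N9, C8, C4, C5 and O7, and it shares C4-C5 with the ring of four carbons.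

Where, then, is the fork? Both paths make the same two bonds from the same two molecules. They go by different names and differ in how the two molecules approach each other. Path 2 is the exo approach, with the rest of the alkene's ring pointing away from N9, and it leads to `COC(=O)C[N:9]1[CH2:8][C@H:4]2CC[C@H:5]2[O:7]1`. Path 1 is the endo approach, with that ring pointing to the side of N9, and it leads to `COC(=O)CN1C[C@@H]2CC[C@@H]2O1`. The two products as drawn are mirror images, and each path gives both.

Which approach should come with the lower barrier? The forecaster reasoned that the bare methylene at C8 would offer the endo approach no stabilising contact. It reasoned that the ester group stood too far from the alkene to interact with it. The forecaster expected that N9 would pyramidalise during bond formation, and that this would push its chain toward the incoming ring in the endo approach. It thought that the exo approach would present the hydrogens on C4 and C5 to that chain instead. The forecaster expected that the flexible chain could rotate to ease part of this contact. The forecaster expected that path 2 would have the lower barrier, and that the gap would reflect this one contact and nothing besides.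

The level is ωB97M-V/def2-TZVP//B3LYP-D3(BJ)/def2-SVP in the gas phase, the energies are given in electronic energy and a barrier is counted from the separated molecules, unless something else is named. On the ordering of the two paths, the blind forecast that path 2 would have the lower barrier holds: the barrier in electronic energy above the separated molecules at ωB97M-V/def2-TZVP//B3LYP-D3(BJ)/def2-SVP in the gas phase on path 1, 13.0 kcal/mol, is higher than that on path 2, 9.2 kcal/mol. The size of the gap comes next: the blind forecast of 1.5 kcal/mol for the gap by which path 2 would lie below the other, both barriers taken in electronic energy above the separated molecules at ωB97M-V/def2-TZVP//B3LYP-D3(BJ)/def2-SVP in the gas phase, came out 2.3 kcal/mol too small.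

In the calculation, the barrier in electronic energy above the separated molecules at ωB97M-V/def2-TZVP//B3LYP-D3(BJ)/def2-SVP in the gas phase of path 2 lies 3.8 kcal/mol below that of path 1. On these barriers, path 2 is favoured over path 1, of the paths computed.

What do the two saddle points look like? At the transition state of each path the reacting atoms form a ring of five atoms. Bond orders are Wiberg bond orders in the IAO basis, at B3LYP-D3(BJ)/def2-SVP. How far has each path come at that point? In the optimised structures, the transition state is early in both paths. Set side by side, the two paths are about the same in the C8-C4 distance, the O7-C5 distance, the mean share of their change in bond order that the two forming bonds have made and the synchronicity, all at the transition state.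

Now the products of the two paths, the two fused rings drawn above. The reaction energy in electronic energy between the separate, relaxed molecules of the two sides at ωB97M-V/def2-TZVP//B3LYP-D3(BJ)/def2-SVP in the gas phase on path 1, -46.4 kcal/mol, and that on path 2, -46.4 kcal/mol, are about the same.

One further comparison stays with the same two saddle points. The barrier in electronic energy above the separated molecules at B3LYP-D3(BJ)/def2-SVP in the gas phase on path 1, 7.3 kcal/mol, is higher than that on path 2, 3.2 kcal/mol.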